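Two trifluoroacetate esters, `CC(C)(C)[CH2:2][CH2:8][O:6][C:5](=[O:4])C(F)(F)F` and `[O:4]=[C:5]([O:6][CH2:8][CH2:2]CCl)C(F)(F)F`, share the whole of their acid end. In each, O6 is bonded to the methylene carbon C8, and C8 is bonded to C2. C2 bears H2 and a tertiary butyl group in the 3,3-dimethylbutyl member, and H2 and a chloromethyl group in the 3-chloropropyl member. The reactions as drawn are `CC(C)(C)[CH2:2][CH2:8][O:6][C:5](C(F)(F)F)=[O:4]>>CC(C)(C)[CH:2]=[CH2:8].FC(F)(F)[C:5](=[O:6])[OH:4]` and `FC(F)(F)[C:5](=[O:4])[O:6][CH2:8][CH2:2]CCl>>FC(F)(F)[C:5]([OH:4])=[O:6].ClC[CH:2]=[CH2:8]`. In both, H2-O4 forms, H2-C2 breaks, C8-O6 breaks, C5-O4 drops to a single bond, C5-O6 and C2-C8 rise to double bonds, and the reacting atoms form a ring of six atoms at the transition state. The one change sits on C2, an atom that loses a bond, next to C8.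

The forecaster reasoned that the identical trifluoroacetate part would contribute the same in both members. A tertiary butyl group on C2 was expected to release electrons, to stabilise the incipient alkene and to support C8 as it turned electron-poor. A chloromethyl group was expected to withdraw electron density, which would ease loss of H2 as a proton but would weaken the developing double bond and disfavour positive character at C8. The forecaster reasoned that these opposing effects would largely cancel and would leave the 3-chloropropyl member slightly worse off. The forecaster concluded that the 3,3-dimethylbutyl member would have the lower barrier, and it guessed the size of the gap.

Unless something else is named, an energy here is an electronic energy at ωB97M-V/def2-TZVP on geometries from B3LYP-D3(BJ)/def2-SVP in the gas phase, and a barrier is counted from the reactant at its lowest located minimum. The blind forecast that the 3,3-dimethylbutyl member would have the lower barrier holds: the barrier in electronic energy above the reactant at its lowest located minimum at ωB97M-V/def2-TZVP//B3LYP-D3(BJ)/def2-SVP in the gas phase for the 3-chloropropyl member, 51.2 kcal/mol, is higher than that for the 3,3-dimethylbutyl member, 49.5 kcal/mol. On the size of the difference, the blind forecast of 1.5 kcal/mol for the gap by which the 3,3-dimethylbutyl member would lie below the other, both barriers taken in electronic energy above the reactant at its lowest located minimum at ωB97M-V/def2-TZVP//B3LYP-D3(BJ)/def2-SVP in the gas phase, came out 0.2 kcal/mol too small, which counts as a hit. In the calculation, the barrier in electronic energy above the reactant at its lowest located minimum at ωB97M-V/def2-TZVP//B3LYP-D3(BJ)/def2-SVP in the gas phase of the 3-chloropropyl member lies 1.7 kcal/mol above that of the 3,3-dimethylbutyl member.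

Next comes the transition state of each member. By bond order is meant the Wiberg bond order in the IAO basis, at B3LYP-D3(BJ)/def2-SVP. The varied group stands on C2. The next bond to ask about is H2-C2. Here, the share of its change in bond order that H2-C2 has made at the transition state of the 3,3-dimethylbutyl member, 48%, is smaller than that at the transition state of the 3-chloropropyl member, 54%. On the oxygen side, the share of its change in bond order that H2-O4 has made at the transition state of the 3-chloropropyl member, 47%, is larger than that at the transition state of the 3,3-dimethylbutyl member, 40%. The two members are about the same in the mean share of their change in bond order that the three forming and breaking bonds have made and the share of its change in bond order that C8-O6 has made, all at the transition state. At the transition state of the 3,3-dimethylbutyl member, C8-O6 is further along than H2-O4, and C8-O6 is further along than H2-C2 at the transition state of the 3,3-dimethylbutyl member. On how evenly the bonds change, the synchronicity at the transition state of the 3-chloropropyl member, 0.92, is larger than that at the transition state of the 3,3-dimethylbutyl member, 0.86. On its place along the path, the transition state is central in both members. The step ends at the separated alkene and trifluoroacetic acid, and the reaction energy in electronic energy between the separate, relaxed molecules of the two sides at ωB97M-V/def2-TZVP//B3LYP-D3(BJ)/def2-SVP in the gas phase for the 3,3-dimethylbutyl member, 18.6 kcal/mol, and that for the 3-chloropropyl member, 19.5 kcal/mol, are about the same. Finally, the barrier in electronic energy above the reactant at its lowest located minimum at B3LYP-D3(BJ)/def2-SVP in the gas phase for the 3,3-dimethylbutyl member, 46.7 kcal/mol, and that for the 3-chloropropyl member, 47.5 kcal/mol, are about the same.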